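Question: how high is the barrier for the loss of dihydrogen from the two methyl groups of `[CH3:6][N:2]([CH3:9])CC=O`, and what does its transition state look like?

On seeing the structures, the forecaster thought of a cyclic elimination in which each methyl group on N2 would give up one hydrogen. The forecaster reasoned that nothing else in the molecule would help. The aldehyde arm was thought to be a spectator, and the forecaster judged that the carbonyl group would stand too remote from C9 to spread any charge. The forecaster argued that two carbon-hydrogen bonds would have to be paid for by one bond between the hydrogens and a charge-separated product. It reasoned, mistakenly, that the cyclic array of orbitals would be poorly suited to making dihydrogen while two sigma bonds give way (with the nitrogen lone pair taking part, the elimination is in fact symmetry-allowed). From this the forecaster concluded that the step should be among the costliest of elementary steps. The forecaster held that the energetic cost of the product would push the saddle point toward the product side. A late transition state was therefore expected, and the carbon-hydrogen bonds should be stretched in it. The bond between H9 and H6 was expected to stand close to its final length.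

The drawn structures set the frame. The labelled reaction is `O=CC[N:2]([CH3:6])[CH3:9]>>O=CC[N+:2](=[CH2:6])[CH2-:9].[H][H]`. N2 carries three carbon substituents: the methyl carbons C6 and C9 and the methylene carbon that leads to the aldehyde. C6-H6 breaks, C9-H9 breaks, and H9-H6 forms. The reacting atoms C6, N2, C9, H9 and H6 make a ring of five atoms. In the product `[CH2:6]=[N+:2]([CH2-:9])CC=O` nitrogen bears a formal positive charge and C9 a formal negative one, and `[H][H]` leaves as a separate molecule.

Geometry comes next. In the starting amine the calculation gives a C9-H9 distance of 1.11 Å at the reactant end of the path and a C6-H6 distance of 1.11 Å. At the saddle point it gives 0.91 Å for H9-H6 and 1.75 Å for C9-H9 and 1.74 Å for C6-H6 at the transition state. For the two carbon-hydrogen bonds, C9-H9 at the transition state, 1.75 Å, and C6-H6, 1.74 Å, are about the same. The released dihydrogen shows an H9-H6 distance of 0.77 Å at the product end of the path.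

How far has each bond changed at that point? Here by bond order is meant the Wiberg bond order in the IAO basis, by charge the IAO charge, at B3LYP-D3(BJ)/def2-SVP. The calculation finds an H9-H6 bond order of 0.63 at the transition state, with a C9-H9 bond order of 0.31 and a C6-H6 bond order of 0.31. The two bonds from nitrogen to the methyl carbons take part as well: the calculation gives a C9-N2 bond order of 1.29 and an N2-C6 bond order of 1.28. As a measure of progress, on average the three forming and breaking bonds stand at 67% of their change in bond order, and H9-H6, C9-H9 and C6-H6 are about equally far along at the transition state. The calculation also yields a synchronicity of 0.98 at the transition state, and the path has a single stage.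

The charges on the departing hydrogens can be asked about too. For H9 the calculation gives a charge of 0.09 e on H9 at the reactant end of the path and a charge of -0.04 e on H9 at the transition state. For H6 it gives a charge of 0.09 e on H6 at the reactant end of the path and a charge of -0.03 e on H6 at the transition state.

Now the energies, for which a convention is needed: what follows is electronic energy at ωB97M-V/def2-TZVP on geometries from B3LYP-D3(BJ)/def2-SVP in the gas phase wherever nothing else is named, with each barrier counted from the minimum at the reactant end of the path. The calculation gives a barrier of 75.6 kcal/mol in electronic energy above the minimum at the reactant end of the path at ωB97M-V/def2-TZVP//B3LYP-D3(BJ)/def2-SVP in the gas phase. For the whole step it gives a reaction energy of 63.7 kcal/mol in electronic energy between the minima at the two ends of the path at ωB97M-V/def2-TZVP//B3LYP-D3(BJ)/def2-SVP in the gas phase.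

The guesses can now be taken one at a time. On the height of the climb, the blind forecast of 92.0 kcal/mol for the barrier in electronic energy above the minimum at the reactant end of the path at ωB97M-V/def2-TZVP//B3LYP-D3(BJ)/def2-SVP in the gas phase came out 16.4 kcal/mol too high. On the place of the saddle point along the path, the blind forecast that the transition state would be late holds: the saddle point is late. On the new bond, the blind forecast of 0.95 Å for H9-H6 at the transition state came out 0.04 Å too long, which counts as a hit. On the breaking bond, the forecast of 1.55 Å for C6-H6 came out 0.19 Å too short.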